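`CCO[C@H:2]1[CH2:8][CH:3]=[N:5]1`

In the reactant, C2 carries an ethoxy group and one hydrogen, and it is bonded to C8 and to N5. It is the one stereocentre of the molecule. C8 is a methylene group that links C2 to C3. C3 carries one hydrogen and is joined to N5 by the only double bond of the ring. N5 carries neither hydrogen nor substituent. The four atoms form a four-membered ring, and its sole substituent, the ethoxy group, is attached at C2, the neighbour of both N5 and C8.

The step as drawn is `CCO[C@H:2]1[CH2:8][CH:3]=[N:5]1>>CCO/[CH:2]=[N:5]\[CH:3]=[CH2:8]`.

Going through the two sides atom by atom settles which bonds change. The product has no ring: it is an open chain that runs C2, N5, C3, C8, with the ethoxy group at one end and a methylene end at the other. C2 still has one hydrogen, C3 one and C8 two, so no hydrogen moves. The ethoxy group stays intact on C2. The two ends of the chain are C2 and C8, so the ring bond between these two atoms is the one to go: C8-C2 breaks. No bond forms between atoms that were apart in the reactant. The other three ring bonds remain, each with a new order. C8-C3 rises to a double bond, N5-C2 rises to a double bond, and C3-N5 drops to a single bond. The one double bond of the reactant has thus become two, a carbon-carbon and a carbon-nitrogen double bond, joined through the single bond C3-N5. C2 now has three neighbours, and the stereocentre is gone.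

No structure was relaxed in a solvent: each number there rests on single points at the gas-phase geometries and is set against the gas phase; energies are electronic, at B3LYP-D3(BJ)/def2-SVP, the barrier counted from the minimum at the reactant end of the path; 0.5 kcal/mol or less counts as about the same.

For this ring opening the calculation gives a barrier of 34.5 kcal/mol in the gas phase.

In the conductor-like model acetonitrile raises the barrier by 1.1 kcal/mol and toluene raises it by 0.6 kcal/mol.

In SMD acetonitrile raises the barrier by 1.8 kcal/mol and toluene raises it by 1.2 kcal/mol.

For acetonitrile SMD leaves the barrier 0.7 kcal/mol above the conductor-like model's, the larger of the two gaps between the models.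

The charges are IAO charges.

The labelled atoms are the ring atoms C2, C8, C3 and N5 as drawn: at them C8-C2 breaks, C8-C3 and N5-C2 rise to double bonds, and C3-N5 drops to a single bond.

Signs aside, the labelled atoms bear 0.22 e more charge at the transition state than at the reactant end of the path.

Of every 100 steps computed alike whose labelled atoms bear over 0.10 e more charge, signs aside, at the transition state, acetonitrile in the conductor-like model lowers the barrier in 64, leaves it about the same in 20 and raises it in 16: this step is one of the 16 with the higher barrier; in SMD acetonitrile raises this step's barrier.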